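`CC(C)(C)CC[S@@H+:2][Si-:6](C)C`

Question: starting from the structures of this step, which bonds change between which atoms, and how high is its barrier?

A chain of two methylene groups capped by a tert-butyl group sits on sulfur S2 in the reaction as drawn, `CC(C)(C)CC[S@@H+:2][Si-:6](C)C>>CC(C)(C)CC[S:2][SiH:6](C)C`.

As drawn, from left to right, this step is a shift of a hydrogen from sulfur to silicon in the Lewis adduct of a silylene with a single thiol molecule, the second half of the insertion into the S-H bond, computed in the gas phase.

The reactant is a single molecule with three groups on S2: that chain, the hydrogen H2 and the silicon Si6. S2 is drawn as a stereocentre with these three groups, and it carries a formal positive charge. Si6 carries a formal negative charge and has three neighbours: S2 and two methyl groups. The two formal charges stand on adjacent atoms, and the molecule as a whole is neutral. The reacting atoms are S2, Si6 and H2, and H2 is the atom that changes its partner. The S2-H2 bond breaks and the Si6-H2 bond forms, one bond of each kind in this single step. In the product, Si6 bears the former H2 as its new fourth neighbour and no formal charge, and S2 has two neighbours and no formal charge.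

Both barriers count from the reactant at its lowest located minimum, at B3LYP-D3(BJ)/def2-SVP, with geometries and harmonic frequencies of that level, as an ideal gas at 298.15 K and 1 atm; in this class one molecule passes through the saddle point. Three terms lead from the electronic barrier to the free energy of activation: zero-point energy, thermal enthalpy, and minus the temperature times the entropy, each as a change. This step's correction, -2.4 kcal/mol, is the barrier in free energy, 8.4 kcal/mol, less the electronic barrier, 10.8 kcal/mol. One molecule keeps its translation and nearly all its rotation: the entropy term alone comes to -0.2 kcal/mol. The corrections of 141 counted steps of the class have a median of -2.2 kcal/mol; four fifths lie from -2.8 kcal/mol to -1.7 kcal/mol; the step told here lies inside that range. A margin of 0.6 kcal/mol around the electronic barrier less 2.2 kcal/mol took in at least four in five of these steps: keep it for a further step. The rule's answer for this step is 8.6 kcal/mol, the calculated barrier 8.4 kcal/mol; they part by 0.2 kcal/mol: inside the margin.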